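The step `[BH3-:5][NH3+:8].C/[CH:2]=[N:7]/c1ccc(Cl)cc1>>[BH2:5][NH2:8].C[CH2:2][NH:7]c1ccc(Cl)cc1` has to make two bonds, H8-N7 and H5-C2, and to break two, H8-N8 and B5-H5. The step drawn here, read from left to right, is a transfer of two hydrogens from an amine borane to an imine. H5 leaves boron atom B5 for carbon atom C2, H8 leaves nitrogen atom N8 for nitrogen atom N7, and C2-N7 drops to a single bond.

Where do the structures of this step come from? The saddle point and the minima on both sides were optimised at B3LYP-D3(BJ)/def2-SVP, and each other level is a single point on those geometries. Two questions are open. How far does the barrier differ from level to level? And what does each level give for the reaction energy? For the energies, the level here is B3LYP-D3(BJ)/def2-SVP in the gas phase and the kind of energy electronic energy, save where another is named; a barrier is measured from the separated molecules.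

What does each change of level do to the barrier? Two levels share one basis set. In the calculation, going from B3LYP-D3(BJ)/def2-SVP to B3LYP/6-31G(d)//B3LYP-D3(BJ)/def2-SVP, in electronic energy in the gas phase, raises the barrier, counted from the separated molecules, by 9.5 kcal/mol. Beside that stands the second of the pair: going from B3LYP-D3(BJ)/def2-SVP to M06-2X/6-31G(d)//B3LYP-D3(BJ)/def2-SVP, in electronic energy in the gas phase, raises the barrier, counted from the separated molecules, by 4.7 kcal/mol. Next comes a level with another basis set, and going from B3LYP-D3(BJ)/def2-SVP to ωB97X-D/def2-TZVP//B3LYP-D3(BJ)/def2-SVP, in electronic energy in the gas phase, raises the barrier, counted from the separated molecules, by 6.6 kcal/mol. Two further levels use one functional on two basis sets. For the first of them, going from B3LYP-D3(BJ)/def2-SVP to PBE0-D3(BJ)/def2-TZVP//B3LYP-D3(BJ)/def2-SVP, in electronic energy in the gas phase, moves the barrier, counted from the separated molecules, by 1.0 kcal/mol, which counts as about the same. For the second, going from B3LYP-D3(BJ)/def2-SVP to PBE0-D3(BJ)/def2-SVP//B3LYP-D3(BJ)/def2-SVP, in electronic energy in the gas phase, lowers the barrier, counted from the separated molecules, by 2.9 kcal/mol.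

What are the barriers themselves? The level of the geometry comes to a 3.1 kcal/mol barrier at B3LYP-D3(BJ)/def2-SVP in the gas phase, in electronic energy, above the separated molecules. The calculation then has a 12.6 kcal/mol barrier at B3LYP/6-31G(d)//B3LYP-D3(BJ)/def2-SVP in the gas phase, in electronic energy, above the separated molecules. Beside it stands a 7.8 kcal/mol barrier at M06-2X/6-31G(d)//B3LYP-D3(BJ)/def2-SVP in the gas phase, in electronic energy, above the separated molecules. Next comes a 9.7 kcal/mol barrier at ωB97X-D/def2-TZVP//B3LYP-D3(BJ)/def2-SVP in the gas phase, in electronic energy, above the separated molecules. After that stands a 4.1 kcal/mol barrier at PBE0-D3(BJ)/def2-TZVP//B3LYP-D3(BJ)/def2-SVP in the gas phase, in electronic energy, above the separated molecules.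

One level remains, and it offers two counts. Here the calculation places side by side a 0.2 kcal/mol barrier at PBE0-D3(BJ)/def2-SVP//B3LYP-D3(BJ)/def2-SVP in the gas phase, in electronic energy, above the separated molecules and a 12.9 kcal/mol barrier at PBE0-D3(BJ)/def2-SVP//B3LYP-D3(BJ)/def2-SVP in the gas phase, in electronic energy, above the complex of the two partners. One caution: in a basis of this size each partner borrows the other's basis functions once the two are close, which lowers the complex and the transition state by a few kcal/mol against the separated molecules (basis-set superposition).

Now the reaction energies, level by level in the same order. The level of the geometry comes to a reaction energy of -30.5 kcal/mol at B3LYP-D3(BJ)/def2-SVP in the gas phase, in electronic energy, between the separate, relaxed molecules of the two sides. The two levels that share a basis set give a reaction energy of -26.6 kcal/mol at B3LYP/6-31G(d)//B3LYP-D3(BJ)/def2-SVP in the gas phase, in electronic energy, between the separate, relaxed molecules of the two sides and a reaction energy of -29.0 kcal/mol at M06-2X/6-31G(d)//B3LYP-D3(BJ)/def2-SVP in the gas phase, in electronic energy, between the separate, relaxed molecules of the two sides. Next comes a reaction energy of -31.0 kcal/mol at ωB97X-D/def2-TZVP//B3LYP-D3(BJ)/def2-SVP in the gas phase, in electronic energy, between the separate, relaxed molecules of the two sides. The closing pair gives a reaction energy of -29.4 kcal/mol at PBE0-D3(BJ)/def2-TZVP//B3LYP-D3(BJ)/def2-SVP in the gas phase, in electronic energy, between the separate, relaxed molecules of the two sides and a reaction energy of -31.3 kcal/mol at PBE0-D3(BJ)/def2-SVP//B3LYP-D3(BJ)/def2-SVP in the gas phase, in electronic energy, between the separate, relaxed molecules of the two sides.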